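`COC(=O)[C:7]1=[C:9](OC)[N:5](C)[C:2](=[O:4])[C:8]1=[O:6]>>COC(=O)[C:7](/[C:9](OC)=[N:5]/C)=[C:8]=[O:6].[C-:2]#[O+:4]`

`COC(=O)[C:7]1=[C:9](Cl)[N:5](C)[C:2](=[O:4])[C:8]1=[O:6]>>COC(=O)[C:7](/[C:9](Cl)=[N:5]/C)=[C:8]=[O:6].[C-:2]#[O+:4]`

As drawn, from left to right, either reaction is a loss of carbon monoxide from a pyrrole-2,3-dione to an imidoylketene.

The methoxy member and the chloro member share one skeleton, a five-membered ring with one nitrogen in it and two neighbouring carbonyl groups. The ring starts at N5, which carries a methyl group, and runs to C2, which carries O4, then C8, which carries O6, then C7, which carries the ester group, then C9, which closes the ring back to N5. C7 and C9 are joined by the ring's carbon-carbon double bond. In both members two bonds break, N5-C2 and C2-C8, and no bond forms between atoms that were apart. C2 goes off with O4, and the ring is open. In the remaining chain, N5-C9 rises to a double bond, C8-C7 rises to a double bond, and C7-C9 drops to a single bond; in the departing fragment, C2-O4 rises to a triple bond. The one group that changes stands on C9: a methoxy group in the methoxy member, a chlorine atom in the chloro member. C9 is directly bonded to N5, an atom of the breaking bond N5-C2, and is itself in neither breaking bond. The products are carbon monoxide and an open-chain imidoylketene, with C7 bearing the ester group and the ketene carbon C8.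

Each structure is optimised at B3LYP-D3(BJ)/def2-SVP, and the harmonic frequencies are computed on it at the same level; gaps of 1.0 kcal/mol or less are left uncalled; the zero of both barriers is the reactant at its lowest located minimum; the barriers are given at B3LYP-D3(BJ)/def2-SVP, in the gas phase, all of them; a free energy here means 298.15 K and an ideal gas at 1 atm for every molecule.

For the methoxy member the barrier in electronic energy is 46.6 kcal/mol, for the chloro member it is 41.3 kcal/mol, a gap of 5.3 kcal/mol with the chloro member as the lower.

In free energy the barrier is 42.2 kcal/mol for the methoxy member and 36.8 kcal/mol for the chloro member; the gap is 5.4 kcal/mol, and the lower barrier is the chloro member's.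

Between electronic energy and free energy the two barriers move by -4.4 kcal/mol (the methoxy member) and -4.5 kcal/mol (the chloro member); the gap between the two, counted as the chloro member's barrier less the methoxy member's, changes from -5.3 kcal/mol to -5.4 kcal/mol, by 0.1 kcal/mol.

Taking the counted pairs of the class together, 218 pairs of 155 reactions, 4.6 kcal/mol is the median size of a barrier's move and 0.3 kcal/mol that of a gap's; eight of ten gaps move by 0.7 kcal/mol or less; the order that is called in electronic energy, in 152 pairs, stands in free energy in 146, is turned round in none and is too close to call in 6; this pair is among those counted.

For a further pair of this class, the gap in free energy is usually found within 0.7 kcal/mol of the gap in electronic energy; a barrier by itself moves by 4.6 kcal/mol in the median, at least twice as far as a gap (0.3 kcal/mol); these numbers leave aside how near the harmonic treatment comes to the truth.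

With 0.1 kcal/mol, the move of this pair's gap lies within the allowance of 0.7 kcal/mol; and the order stands: the lower barrier is the chloro member's in electronic energy and in free energy.

How often such an estimate holds was counted on some computed cases of the class; for further cases it may hold less often.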